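At the reactant end of the path no bond has started to change, and there are still two separate molecules, the diazo compound `[N-]=[N+]=CS(=O)(=O)c1ccccc1` and the alkyne `C#CCC#N`. The reaction as drawn is `O=S(=O)(c1ccccc1)[CH:9]=[N+:7]=[N-:3].N#CC[C:4]#[CH:2]>>N#CC[C:4]1=[CH:2][C@@H:9](S(=O)(=O)c2ccccc2)[N:7]=[N:3]1`. The step drawn here, read from left to right, is a 1,3-dipolar cycloaddition of a diazo compound to an alkyne.

Take the diazo compound. Its chain runs C9, N7, N3: C9 is double-bonded to N7, N7 is double-bonded to N3, and as drawn N7 carries the formal plus charge and N3 the formal minus charge. C9 holds one hydrogen and a phenylsulfonyl group, so this reacting carbon sits directly on sulfur, and that sulfur carries two oxygens and a benzene ring.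

The alkyne has its triple bond between C2 and C4. C2 is the open end and bears one hydrogen. C4 bears a methylene group, and that methylene holds a cyano group, so the cyano group stands one atom away from the reacting carbon.

Now the bonds. Two bonds form: C9-C2 joins the carbon of the diazo compound to the hydrogen-bearing end of the alkyne, and N3-C4 joins the end nitrogen to the alkyne carbon that bears the methylene. As drawn, no bond breaks. C9-N7 drops to a single bond. C2-C4 goes from triple to double. N3-N7 is drawn as a double bond at both ends of the path. At the saddle point, C9, C2, C4, N3 and N7 form a ring of five atoms.

The product holds a ring of five atoms, running C4, C2, C9, N7, N3 and back to C4. Within it stand the carbon-carbon double bond C2-C4 and the nitrogen-nitrogen double bond N3-N7, and the formal charges of the diazo unit are gone. C9 now has four different neighbours: hydrogen, the sulfur of the phenylsulfonyl group, C2 and N7, and the product is drawn with one configuration there. C2 keeps its hydrogen, and C4 keeps its methylene and cyano group. The phenylsulfonyl group and the cyanomethyl arm stand on C9 and C4, with C2 between them.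

Counted from the complex of the two partners, the energies are electronic, at B3LYP-D3(BJ)/def2-SVP in the gas phase; how far a bond has come is measured by the share made of its change in Wiberg bond order from end to end of the path. 18.3 kcal/mol is the barrier, -50.6 kcal/mol the reaction energy. The saddle point has C9-C2 at 2.21 Å (bond order 0.31) and N3-C4 at 2.36 Å (bond order 0.23). 25%: so far, on the mean, the two forming bonds have come at the saddle point; over 233 steps of the class, computed alike, the median is 27%, and the middle eight tenths run from 23% to 30%: this step lies inside that span. Halved at the median of their reaction energies, -44.0 kcal/mol, these steps show a median of 25% at the saddle points of the more downhill half and of 28% in the other half: in this class the bonds have come less far at the saddle points of the more downhill steps; this step is of the more downhill half. Three classes, computed alike and ordered by their median reaction energies, each with that median and, behind it, the median of how far the bonds have come at its saddle points: this step's own class, 233 steps: -44.0 kcal/mol, 27%; 614 steps of the kind a hetero-Diels-Alder reaction of a diene with a heterodienophile: -15.4 kcal/mol, 43%; 58 steps of the kind a 1,5-electrocyclisation of a vinyldiazo compound to a 3H-pyrazole: -2.4 kcal/mol, 41%. At the more reliable ωB97M-V/def2-TZVP the median reaction energy for the 1,5-electrocyclisation of a vinyldiazo compound to a 3H-pyrazole would be about -9 kcal/mol in place of -2.4 kcal/mol.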